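You asked what this ring closure costs, so look first at what flanks the gold: `[Au+:5]<-1(<-[P:4](C)(C)C)<-[C:3](#[C:1]1c1c(ccc(c1)C(=O)N/N=C/c1ccc(o1)[N+]([O-])=O)[NH2:2])C>>[Au:5](<-[P:4](C)(C)C)[C:1]1c2cc(ccc2[NH2+:2][C:3]=1C)C(=O)N/N=C/c1oc([N+](=O)[O-])cc1`. In the starting complex Au5 holds trimethylphosphine. Its other neighbours are the alkyne carbons C1 and C3, held side-on, with C1 bonded to the aryl ring and C3 to a methyl group, while the amino nitrogen N2 sits on the neighbouring ring carbon. The step is the attack of an ortho heteroatom on an aryl alkyne bound to gold. As the drawing has it, C3-N2 forms, and Au5-C3 breaks. Energies and geometries come from OrbMol v2, a neural network potential. The whole is a singly charged cation, computed without a counterion. Para to N2 hangs an acyl hydrazone ending in a nitrofuran, and at the finish N2, C3 and C1 sit in a new ring fused to the arene, with gold on C1.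

The forecaster had the drawing, the kind of step, the method and a note on the starting form, and no number. The forecaster pictured the metal sliding from its side-on seat toward C1 as N2 attacked C3, and it found that direction sensible, with the methyl group on C3 supporting positive charge and C1 ending as a vinyl carbon bonded to gold. It took the compact, strongly donating phosphine to make the cationic gold less electrophilic, yet to steady the linear product at no steric price. It saw the nucleophile weakened, with the acyl hydrazone pulling the nitrogen's lone pair into the ring and the nitrofuran adding a further inductive pull. Closing the ring also forced the alkyne to bend, at a cost in strain, and it therefore looked for a middling barrier and no free closure. For the end it counted a new carbon-nitrogen bond and a firm gold-carbon bond, set against a localised ammonium charge beside an electron-poor ring with the proton still in place, and it settled on mild exothermicity. The forecaster judged that a middling barrier with a mild driving force put the saddle point central to slightly late, with the metal slipping away from C3, though it was mistaken to infer lateness from a downhill step, which by Hammond's postulate leans early.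

Now the calculation. OrbMol v2 was fitted to ωB97M-V/def2-TZVPD, and a small network trained at this level on like steps corrected its electronic energies. Zero-point energy is left out of the electronic energies. The measure is gas-phase electronic energy, from the starting minimum, if nothing else is said. The answer to your question is a barrier that comes to 15.9 kcal/mol in electronic energy. A single initial conformer stands behind the barrier. On the barrier in electronic energy the forecaster offered 14.0 kcal/mol, which is 1.9 kcal/mol too low. Alongside it stands an activation barrier of 15.8 kcal/mol in free energy (298 K, one atmosphere, low modes treated after Grimme). The correction enters the electronic energy only, and the thermal terms are the potential's own. The end lies 4.0 kcal/mol below the start in electronic energy. The guess for the end minus the start in electronic energy, -7.0 kcal/mol, lay 3.0 kcal/mol too low. In free energy at 298 K the end lies at 0.2 kcal/mol against the start. Au5-C1 comes to 2.11 Å at the top, against 2.29 Å at the outset and 2.07 Å at the finish. The angle Au5-C1-C3 reads 108° at the top, against 76° at the outset and 128° at the finish. C1-C3 is 1.22 Å at the outset, 1.26 Å at the top and 1.33 Å at the finish. At the outset Au5-P4 is 2.30 Å, at the top 2.30 Å, at the finish 2.31 Å. The angle P4-Au5-C1 passes from 174° at the top to 178° at the finish. C3-N2 is 2.32 Å at the top and 1.52 Å at the finish. The forecast of 2.05 Å for C3-N2 in the transition state ended up 0.27 Å too short. Au5-C3 is 2.32 Å at the outset, 2.77 Å at the top and 3.08 Å at the finish. On Au5-C3 in the transition state the forecaster said 2.70 Å, which is 0.07 Å too short.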